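Structures first, and I read only what is drawn. The acetyl member is `CC(=O)/[CH:3]=[CH:5]/[CH:6]=[CH2:1].CCC[CH:8]=[O:4]>>CCC[C@@H:8]1[CH2:1][CH:6]=[CH:5][C@H:3](C(C)=O)[O:4]1`. The methylthio member is `CS/[CH:3]=[CH:5]/[CH:6]=[CH2:1].CCC[CH:8]=[O:4]>>CCC[C@@H:8]1[CH2:1][CH:6]=[CH:5][C@H:3](SC)[O:4]1`. Both dienes end in a bare methylene carbon, C1. C5 and C6 carry only hydrogen. At the far end sits C3, and C3 holds the one group that varies: acetyl in one member, methylthio in the other. The partner is the same aldehyde in both, `CCC[CH:8]=[O:4]`, with its propyl group on C8. Two bonds form: C1-C8 and C3-O4. C8-O4, C1-C6 and C3-C5 each drop to a single bond. C6-C5 rises to a double bond. The product is a ring of six atoms. So the change sits directly on an atom that gains a bond.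

What would that group do? The carbonyl group should be the electron-poor partner, with C8 as its electrophilic end. The forecaster expected the diene to act as the nucleophile, with C1 attacking C8. The forecaster reasoned that the methylthio group would push electron density through C5 and C6 out to C1. The acetyl group would do the opposite and drain C1 of nucleophilicity. The forecaster judged an electron-poor diene against an electron-poor carbonyl to be a mismatch. The forecaster concluded that the methylthio diene would have the clearly lower barrier.

Unless the sentence names something else, read every energy as electronic energy at ωB97M-V/def2-TZVP on geometries from B3LYP-D3(BJ)/def2-SVP in the gas phase and every barrier as measured from the separated molecules. The blind forecast that the methylthio member would have the lower barrier holds: the barrier in electronic energy above the separated molecules at ωB97M-V/def2-TZVP//B3LYP-D3(BJ)/def2-SVP in the gas phase for the acetyl member, 26.7 kcal/mol, is higher than that for the methylthio member, 21.8 kcal/mol. As to the size, the blind forecast of 5.0 kcal/mol for the gap by which the methylthio member would lie below the other, both barriers taken in electronic energy above the separated molecules at ωB97M-V/def2-TZVP//B3LYP-D3(BJ)/def2-SVP in the gas phase, came out 0.1 kcal/mol too large, which counts as a hit. With acetyl on C3, the barrier in electronic energy above the separated molecules at ωB97M-V/def2-TZVP//B3LYP-D3(BJ)/def2-SVP in the gas phase of the acetyl member lies 4.9 kcal/mol above that of the methylthio member. One check on the geometry's own level: the barrier in electronic energy above the separated molecules at B3LYP-D3(BJ)/def2-SVP in the gas phase for the methylthio member, 16.9 kcal/mol, is lower than that for the acetyl member, 21.8 kcal/mol.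

Now I open the transition states, and I fix my terms: charges are IAO charges and bond orders are Wiberg bond orders in the IAO basis, at B3LYP-D3(BJ)/def2-SVP. The group stands on C3. The bond to ask about now is C3-O4. The share of its change in bond order that C3-O4 has made at the transition state of the methylthio member, 25%, is smaller than that at the transition state of the acetyl member, 34%.

Next comes C1-C8, at the bare methylene end. I take each member on its own. C1-C8 is further along than C3-O4 at the transition state of the methylthio member. C1-C8 is further along than C3-O4 at the transition state of the acetyl member. I stay with C1-C8 and its two atoms. The two members are about the same in the share of its change in bond order that C1-C8 has made, the charge on C1 and the charge on C8, all at the transition state.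

Where does the step end? The reaction energy in electronic energy between the separate, relaxed molecules of the two sides at ωB97M-V/def2-TZVP//B3LYP-D3(BJ)/def2-SVP in the gas phase for the methylthio member, -26.4 kcal/mol, and that for the acetyl member, -25.8 kcal/mol, are about the same.

C3 carries the group. I look at its charge now. The charge on C3 at the transition state of the methylthio member, -0.14 e, is more negative than that at the transition state of the acetyl member, -0.06 e. O4 is the other end of the new bond at C3. The charge on O4 at the transition state of the acetyl member, -0.47 e, is more positive than that at the transition state of the methylthio member, -0.52 e.

Does the charge on O4 at the transition state go along with the barrier here?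

In this pair the lower barrier in electronic energy above the separated molecules at ωB97M-V/def2-TZVP//B3LYP-D3(BJ)/def2-SVP in the gas phase goes with the more negative charge on O4 at the transition state.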